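`[CH:4]#[N+:3][S-:6].N#CC/[N:7]=[CH:5]/c1ccccc1`

Take the two new bonds, C4-N7 and S6-C5: which atoms do they join, and what has to give way for them? You can read it off the reaction as drawn: `[CH:4]#[N+:3][S-:6].N#CC/[N:7]=[CH:5]/c1ccccc1>>N#CC[N:7]1[CH:4]=[N:3][S:6][C@H:5]1c1ccccc1`. As drawn, from left to right, this step is a 1,3-dipolar cycloaddition of a nitrile sulfide to an imine.

What stands on the left? Two molecules. The nitrile sulfide, `[CH:4]#[N+:3][S-:6]`, is a chain of three heavy atoms, C4, N3 and S6, with a triple bond C4-N3, a formal plus charge on N3 and a formal minus charge on S6. The imine, `N#CC/[N:7]=[CH:5]/c1ccccc1`, has its double bond between N7 and C5. And on the right? One molecule, `N#CCN1C=NS[C@H]1c1ccccc1`, a five-membered ring that carries no formal charges.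

Which atoms meet? The nitrile sulfide's carbon, C4, bonds to the imine's nitrogen, N7, and that is the new bond C4-N7. Its sulfur, S6, bonds to the imine's carbon, C5, and that is the new bond S6-C5. Which bonds are gone? You will find none gone whole. N7-C5 drops to a single bond, and C4-N3, drawn triple on the left, is drawn double on the right.

What sits at the reacting atoms? C4 carries one hydrogen, N7 a cyanomethyl group, and C5 a phenyl ring and a hydrogen. In the product C5 bears four different groups, and the drawing fixes its configuration.

The class is one in which two molecules become one; for both reaction energies the reactant side's energy is taken off the product side's: a difference between the separate, relaxed molecules of the two sides; energies, geometries and harmonic frequencies alike come from B3LYP-D3(BJ)/def2-SVP, gas phase. This step's reaction energy: -41.2 kcal/mol in electronic energy, -36.8 kcal/mol with zero-point energy; the correction is +4.4 kcal/mol. Zero-point energy is what vibrations hold even at absolute zero; one molecule made from two has more vibrations than the two had together. Class aside, over 22,029 computed steps in which two molecules become one, none larger than 28 non-hydrogen atoms, the corrections have their median at +4.5 kcal/mol; +3.4 kcal/mol to +5.6 kcal/mol holds four in five; for a step whose class is not counted, that gives: electronic reaction energy plus 4.5 kcal/mol, margin 1.1 kcal/mol. That count is mostly of cycloadditions, though, and a whole class of any kind can lie outside its margin. Narrowed to this class (69 counted steps) the median correction is +3.9 kcal/mol and four in five fall between +3.4 kcal/mol and +4.7 kcal/mol; the step told here stands inside that range. The finer rule puts the reaction energy with zero-point energy of a further step of the class at its electronic reaction energy plus 3.9 kcal/mol, margin 0.8 kcal/mol, that range's farthest reach from its median; neither margin says how accurate a reaction energy is at this level: each measures the spread of the correction. On this step the coarser rule gives -36.7 kcal/mol against -36.8 kcal/mol computed: 0.1 kcal/mol apart, inside the coarser rule's margin of 1.1 kcal/mol. By the class's median, -41.2 kcal/mol plus 3.9 kcal/mol, the estimate for this step is -37.3 kcal/mol: a gap of 0.5 kcal/mol to the computed -36.8 kcal/mol, inside the class's margin of 0.8 kcal/mol; the nearer estimate is the coarser one.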